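`CCOC(=O)[N-:5]/[N+:4](C)=[N:2]/C.C[CH:9]=[CH2:3]`

N2-C3 and N5-C9 are the two bonds to make in `CCOC(=O)[N-:5]/[N+:4](C)=[N:2]/C.C[CH:9]=[CH2:3]>>CCOC(=O)[N:5]1[N:4](C)[N:2](C)[CH2:3][C@@H:9]1C`.

The step drawn here, read from left to right, is a 1,3-dipolar cycloaddition of an azimine to an alkene.

What are the two molecules on the left? The first, `CCOC(=O)[N-:5]/[N+:4](C)=[N:2]/C`, is a chain of three nitrogens. N5, at one end, carries a formal negative charge and an ethoxycarbonyl group. N4, in the middle, carries a formal positive charge and a methyl group. N2, at the other end, is double-bonded to N4 and carries a methyl group. The second, `[CH2:3]=[CH:9]C`, is propene. C3 is its methylene end, and C9 is the other alkene carbon, with one hydrogen and a methyl group.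

Which atom meets which? N2 bonds to the methylene carbon C3, and N5 bonds to the methyl-bearing carbon C9.

What becomes of the double bonds? N2-N4 drops to a single bond, and C3-C9 drops to a single bond. No bond breaks.

What stands on the right? The product, `CCOC(=O)[N:5]1[C@@H:9](C)[CH2:3][N:2](C)[N:4]1C`, is one molecule with a five-membered ring of three nitrogens and two carbons. It has no formal charges. C9 is now a stereocentre, drawn in one configuration, and C3 is a ring methylene.

The two levels differ in how the energy is computed, not in the structures: the geometries are those of B3LYP-D3(BJ)/def2-SVP; reaction energies are differences between the separate, relaxed molecules of the two sides; the comparison is of electronic energies in the gas phase.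

At B3LYP-D3(BJ)/def2-SVP this step's reaction energy is -49.3 kcal/mol; at B3LYP-D3(BJ)/def2-TZVP it is -39.9 kcal/mol; that is a shift of +9.4 kcal/mol.

For this class (232 counted steps), the median shift is +10.0 kcal/mol, with eight of ten between +8.5 kcal/mol and +11.5 kcal/mol; this step is among those counted and lies inside that span.

With a further step of this class in hand, the reaction energy at B3LYP-D3(BJ)/def2-TZVP is estimated as the one at B3LYP-D3(BJ)/def2-SVP plus 10.0 kcal/mol, usually to within 1.5 kcal/mol, as far as that span reaches from the median; the margin is on the shift between the two levels alone, not on how accurate either level is.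

Applied to this step, the rule turns -49.3 kcal/mol into -39.3 kcal/mol (plus 10.0 kcal/mol); the calculation at B3LYP-D3(BJ)/def2-TZVP has -39.9 kcal/mol, 0.6 kcal/mol away, inside the margin.

How often such an estimate holds was counted on some computed cases of the class; for further cases it may hold less often.

This step's reaction energy is better taken from ωB97M-V/def2-TZVP, which on the same geometries gives -51.3 kcal/mol.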